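Looking at the two drawn molecules, the forecaster thought of a double hydrogen transfer running through a ring of the reacting atoms. The reaction is `[BH3-:5][NH3+:6].COC[C:4](C)=[O:3]>>[BH2:5][NH2:6].COC[C@@H:4](C)[OH:3]`. To fix the names, partner A is `[BH3-:5][NH3+:6]`, which bears H5, B5, N6 and H6, and partner B is `COC[C:4](C)=[O:3]`, which bears O3 and C4. As drawn, H5 sits on boron and H6 on nitrogen, while C4 and O3 are the carbonyl carbon and oxygen of a ketone that carries a methyl group on one side and a methoxymethyl group on the other. Four bonds to hydrogen are at stake: B5-H5 breaks, H5-C4 forms, H6-N6 breaks, H6-O3 forms.

The forecaster reasoned that the two hydrogens carry opposite partial charges, so that their transfer would be helped electrostatically. It reasoned that the methyl group would blunt the appetite of C4 for a hydride compared with an aldehyde, and that the ether oxygen would partly make up for this by pulling electrons away. From these two effects the forecaster concluded on its figure for the barrier.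

On the geometry, the forecaster judged the hydride transfer to be the more demanding part of the motion. It reasoned that C4 would only become ready to accept H5 as the oxygen picks up its proton, and that the proton transfer would still be at its beginning at the saddle point. The nitrogen-hydrogen bond was therefore expected to be only mildly stretched, and the new contact from H6 to oxygen was expected to be still long. The forecaster pictured the hydride part as roughly midway and the proton part as early. In the forecaster's view this mixture should place the transition state as a whole in a central position.

Now to the optimised saddle point, starting with the proton side. On the nitrogen end, the structure has an H6-N6 distance of 1.04 Å at the reactant end of the path and then an H6-N6 distance of 1.16 Å at the transition state. The forecast of 1.15 Å for H6-N6 came out 0.01 Å too short, which counts as a hit. On the oxygen end of the same hydrogen, the calculation finds an H6-O3 distance of 1.34 Å, against an H6-O3 distance of 0.97 Å at the product end of the path. For this contact, the blind forecast of 1.45 Å for H6-O3 at the transition state came out 0.11 Å too long, which counts as a hit.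

The hydride side can be read the same way. The boron end starts from a B5-H5 distance of 1.23 Å at the reactant end of the path and shows a B5-H5 distance of 1.36 Å at the transition state. The carbon end shows an H5-C4 distance of 1.41 Å and finishes with an H5-C4 distance of 1.11 Å at the product end of the path.

Lengths alone do not say how much bonding has changed hands. For what comes next, bond orders are Wiberg bond orders in the IAO basis and charges are IAO charges, at B3LYP-D3(BJ)/def2-SVP. For the proton, H6-N6 has made 31% of its change in bond order at the transition state, and H6-O3 has made 31% of its change in bond order. For the hydride, B5-H5 has made 45% of its change in bond order, and H5-C4 has made 43% of its change in bond order. Within each pair, H6-O3 and H6-N6 are about equally far along at the transition state, and B5-H5 and H5-C4 are about equally far along at the transition state. Over the whole set, on average the four forming and breaking bonds stand at 37% of their change in bond order at the transition state. As to where that leaves the saddle point on the way from reactants to products, the blind forecast that the transition state would be central does not hold: the saddle point is early.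

What remains is the energy. A word on conventions: energies are given in electronic energy at ωB97M-V/def2-TZVP//B3LYP-D3(BJ)/def2-SVP in the gas phase, unless something else is named, and a barrier is counted from the separated molecules. The overall step comes with a reaction energy of -23.1 kcal/mol in electronic energy between the separate, relaxed molecules of the two sides at ωB97M-V/def2-TZVP//B3LYP-D3(BJ)/def2-SVP in the gas phase. The climb to the saddle point is a barrier in electronic energy above the separated molecules at ωB97M-V/def2-TZVP//B3LYP-D3(BJ)/def2-SVP in the gas phase that comes to 6.7 kcal/mol. Set against this number, the blind forecast of 24.0 kcal/mol for the barrier in electronic energy above the separated molecules at ωB97M-V/def2-TZVP//B3LYP-D3(BJ)/def2-SVP in the gas phase came out 17.3 kcal/mol too high.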